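Made and broken in `C[SiH:8](C)[O:3]/[CH:6]=[CH:9]\[C:2](c1cccc(F)c1)=[O:1]>>C[SiH:8](C)[O:1]/[C:2](c1cccc(F)c1)=[CH:9]\[CH:6]=[O:3]`: O1-Si8 forms and O3-Si8 breaks. As drawn, from left to right, this step is a 1,5-shift of a silyl group between the two oxygens of a silyl enol ether of a 1,3-dicarbonyl compound.

The silicon is Si8, and it carries two methyl groups and one hydrogen; all three stay on it in the product as drawn. In the reactant Si8 is attached to O3, and O3 stands on C6, a vinyl carbon with one hydrogen. C6 is double-bonded to C9, which also bears one hydrogen, and C9 is joined to C2, the ketone carbon. C2 holds O1 as its carbonyl oxygen and also carries a phenyl ring with fluorine meta to the point of attachment. So the reacting atoms make up an open chain, O3, C6, C9, C2, O1, with silicon at the O3 end. As drawn, O3 and C2 stand cis across the double bond between C6 and C9. No bond of the aryl ring changes.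

Beside the two silicon-oxygen bonds, four bonds of the chain change order. O1-C2 drops to a single bond. C2-C9 rises to a double bond. C9-C6 drops to a single bond. C6-O3 rises to a double bond.

Reactant and product are isomers. New in the product `C[SiH:8](C)[O:1]/[C:2](=[CH:9]\[CH:6]=[O:3])c1cccc(F)c1`: Si8 stands on O1, C2 is an enol ether carbon bearing O1 and the aryl ring, and C6 is an aldehyde carbon with O3 as its carbonyl oxygen. O1 and C6 stand cis across the new double bond.

The geometries come from B3LYP-D3(BJ)/def2-SVP; the barriers, electronic energies in the gas phase, count from the reactant at its lowest located minimum. At M06-2X/def2-TZVP this step's barrier is 8.9 kcal/mol, at ωB97M-V/def2-TZVP 7.6 kcal/mol: a move by -1.3 kcal/mol. Its class, 100 steps computed alike, has a median of -1.3 kcal/mol for that change, with eight of ten from -1.8 kcal/mol to -0.6 kcal/mol: this step lies inside that span. What to allow for on a next step of this class computed alike: 0.7 kcal/mol around the barrier at M06-2X/def2-TZVP with the class's median added, as in eight of ten or more of these steps. On this step itself 8.9 kcal/mol with the median added gives 7.6 kcal/mol, 0.0 kcal/mol from the 7.6 kcal/mol at ωB97M-V/def2-TZVP: within that allowance; taken as it is, the barrier at M06-2X/def2-TZVP misses that at ωB97M-V/def2-TZVP by 1.3 kcal/mol; this step is itself among the 100 steps counted.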